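Student: How high is the barrier for the shift of the imine carbon in `[H]/N=C/C(=O)C(C)=C(N)N`, and what does the number depend on?

Tutor: Let us begin with the structure as drawn, `[H]/N=[CH:1]/[C:6](=[O:9])[C:5](C)=[C:7](N)N`. C1 is the carbon of the imine group; it carries one hydrogen and is bonded to the carbonyl carbon C6. C6 carries the oxygen O9 and is bonded to C5. C5 bears a methyl group and is joined by a double bond to C7, and C7 holds two amino groups. Now look at the product, `[H]/N=[CH:1]/[C:7](N)(N)[C:5](C)=[C:6]=[O:9]`. There C1 sits on C7, so C7 has four single bonds: to C1, to C5 and to the two nitrogens. C6 is left with only two neighbours, C5 and O9, with a double bond to each.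

Which bonds have to change for that? C7-C1 forms and C6-C1 breaks; this is the migration of the imine carbon from one end of the three-carbon chain to the other. C7-C5 drops to a single bond, and C6-C5 rises to a double bond. At the saddle point the four atoms C1, C6, C5 and C7 form the ring of reacting atoms, while O9 lies outside it.

The questions are now open. What does it cost to pass through such a saddle point? What does each level of theory give for that cost?

A convention comes before any energy: barriers are counted from the minimum at the reactant end of the path; unless something else is named they are given in electronic energy, in the gas phase, at B3LYP-D3(BJ)/def2-SVP. The saddle point and the minima on both sides were optimised at that level, and every other level is a single point on those geometries.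

For the geometry's own level, the calculation finds a 64.9 kcal/mol barrier in electronic energy above the minimum at the reactant end of the path at B3LYP-D3(BJ)/def2-SVP in the gas phase. The path ends with a reaction energy of 26.6 kcal/mol in electronic energy between the minima at the two ends of the path at B3LYP-D3(BJ)/def2-SVP in the gas phase.

Take the same name without the dispersion term next. The result is a 65.5 kcal/mol barrier in electronic energy above the minimum at the reactant end of the path at B3LYP/def2-SVP//B3LYP-D3(BJ)/def2-SVP in the gas phase. Against the starting value, in electronic energy in the gas phase, the change from B3LYP-D3(BJ)/def2-SVP to B3LYP/def2-SVP//B3LYP-D3(BJ)/def2-SVP moves the barrier, counted from the minimum at the reactant end of the path, by 0.6 kcal/mol, which counts as about the same.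

Now the two levels with the other basis set. One of them yields a 63.1 kcal/mol barrier in electronic energy above the minimum at the reactant end of the path at M06-2X/def2-TZVP//B3LYP-D3(BJ)/def2-SVP in the gas phase, along with a reaction energy of 18.7 kcal/mol in electronic energy between the minima at the two ends of the path at M06-2X/def2-TZVP//B3LYP-D3(BJ)/def2-SVP in the gas phase. As for the shift, in electronic energy in the gas phase, the change from B3LYP-D3(BJ)/def2-SVP to M06-2X/def2-TZVP//B3LYP-D3(BJ)/def2-SVP lowers the barrier, counted from the minimum at the reactant end of the path, by 1.8 kcal/mol.

The remaining level comes out with a 62.5 kcal/mol barrier in electronic energy above the minimum at the reactant end of the path at ωB97M-V/def2-TZVP//B3LYP-D3(BJ)/def2-SVP in the gas phase, and its path closes with a reaction energy of 18.6 kcal/mol in electronic energy between the minima at the two ends of the path at ωB97M-V/def2-TZVP//B3LYP-D3(BJ)/def2-SVP in the gas phase. Here, in electronic energy in the gas phase, the change from B3LYP-D3(BJ)/def2-SVP to ωB97M-V/def2-TZVP//B3LYP-D3(BJ)/def2-SVP lowers the barrier, counted from the minimum at the reactant end of the path, by 2.4 kcal/mol.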